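A: One bond to make and one to break, as drawn in `C[C:9](=O)[C@:2]1(C)[CH:8]=[CH:7][C:4](C(F)(F)F)=[CH:6]1>>C[C:9](=O)[C@H:8]1[C:2](C)=[CH:6][C:4](C(F)(F)F)=[CH:7]1`: C9-C8 forms and C9-C2 breaks.

B: Which atoms are those?

A: C9 is the carbonyl carbon of the acetyl group. C2 is the ring carbon that carries this acetyl group and a methyl group. C8 is one of its two ring neighbours, and C6 is the other.

B: How big is the ring, and what else does it carry?

A: The ring has five carbons: C2, C8, C7, C4 and C6. C4 bears the trifluoromethyl group, and C8, C7 and C6 each bear one hydrogen. The double bonds of the reactant are C8-C7 and C4-C6.

B: What does the ring look like once the acetyl group has moved?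

A: C2 ends up with three neighbours: its methyl carbon, C8 and C6. C8 ends up with four: C9, C2, C7 and its hydrogen. C2-C6 rises to a double bond, and C7-C4 rises to a double bond. C8-C7 drops to a single bond, and C4-C6 drops to a single bond.

B: Does the ring keep its size?

A: Yes, the product ring also has five carbons. The trifluoromethyl group stays on C4, and the methyl group stays on C2.

B: And the stereocentre?

A: C2 is the stereocentre of the reactant as drawn, and C8 is the stereocentre of the product.

B: So one group passes from a ring carbon to its neighbour, and both ring double bonds shift with it. How high is the barrier for that move?

A: No structure was relaxed in a solvent: each number there rests on single points at the gas-phase geometries and is set against the gas phase; energies are electronic, at B3LYP-D3(BJ)/def2-SVP, the barrier counted from the minimum at the reactant end of the path; 0.5 kcal/mol or less counts as about the same. The shift of the acetyl group from C2 to C8 has a barrier of 17.4 kcal/mol in the gas phase.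

B: With the conductor-like model, acetonitrile raises the barrier by 1.0 kcal/mol; toluene raises it by 0.6 kcal/mol.

A: With SMD, acetonitrile raises the barrier by 0.9 kcal/mol; toluene raises it by 0.4 kcal/mol: the second counts as about the same as in the gas phase.

B: The conductor-like model and SMD lie within 0.5 kcal/mol of each other in the barrier, for each solvent.

A: Charges are IAO charges.

B: As drawn, the labelled atoms are C9, the carbonyl carbon of the acetyl group, and the ring carbons C2, C8, C7, C4 and C6: C9-C8 forms, C9-C2 breaks, C2-C6 rises to a double bond, C7-C4 rises to a double bond, C8-C7 drops to a single bond, and C4-C6 drops to a single bond.

A: The labelled atoms bear about as much charge, whatever its sign, at the transition state as at the reactant end of the path. In every 100 steps computed alike whose labelled atoms bear about as much charge, signs aside, at the transition state, acetonitrile in the conductor-like model lowers the barrier in 46, raises it in 18 and leaves it about the same in 36: this step belongs to the 18 with the higher barrier; in SMD acetonitrile raises this step's barrier.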